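`O=C1C[C:1]2(C1)[O:3][CH2:6]2`

Start with the bonds, and keep your eye on four atoms. C1-C6 breaks, C6-H6 breaks, and C1-H6 forms. That is the whole list of bonds made and broken in `O=C1C[C:1]2(C1)[O:3][CH2:6]2>>O=C1C[CH:1]([O+:3]=[CH-:6])C1`.

What does the reactant `O=C1C[C:1]2([CH2:6][O:3]2)C1` look like? It has a four-membered ring that carries a ketone group, and the ring carbon opposite that ketone, C1, is shared with a three-membered ring made of C1, O3 and C6. C6 bears two hydrogens, and H6 is one of them.

What does the product `[CH-:6]=[O+:3][CH:1]1CC(=O)C1` look like? The four-membered ring and its ketone are untouched. The small ring is gone. C1 now holds the former H6, it is still joined to O3, and O3 is drawn with a positive formal charge and a double bond to C6, which is drawn with a negative formal charge and one remaining hydrogen.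

Where do the reacting atoms sit at the saddle point? Three of the four named atoms form a ring there, and a bond that changes lies outside it.

Now to the energies, and you need the convention before any number: energies are given in electronic energy at B3LYP-D3(BJ)/def2-SVP in the gas phase, unless something else is named, and a barrier is counted from the minimum at the reactant end of the path. The saddle point and the minima on both sides were optimised at that level, and every other level here is a single point on those structures.

How high is the barrier for this hydrogen shift with ring opening? And what does the choice of level do to that number? Take the second question to begin with, one level at a time.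

Leave the basis set alone to start with: going from B3LYP-D3(BJ)/def2-SVP to B3LYP/def2-SVP//B3LYP-D3(BJ)/def2-SVP, in electronic energy in the gas phase, moves the barrier, counted from the minimum at the reactant end of the path, by 0.4 kcal/mol, which counts as about the same.

Then turn to the next level: going from B3LYP-D3(BJ)/def2-SVP to M06-2X/def2-TZVP//B3LYP-D3(BJ)/def2-SVP, in electronic energy in the gas phase, moves the barrier, counted from the minimum at the reactant end of the path, by 0.4 kcal/mol, which counts as about the same.

For the remaining level, going from B3LYP-D3(BJ)/def2-SVP to ωB97M-V/def2-TZVP//B3LYP-D3(BJ)/def2-SVP, in electronic energy in the gas phase, lowers the barrier, counted from the minimum at the reactant end of the path, by 2.0 kcal/mol.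

You now have the shifts, and here are the barriers in the same order of levels: the barrier in electronic energy above the minimum at the reactant end of the path in the gas phase, always with the saddle point and the minima on both sides as optimised at B3LYP-D3(BJ)/def2-SVP, comes to 81.7 kcal/mol at B3LYP-D3(BJ)/def2-SVP, 82.1 kcal/mol at B3LYP/def2-SVP, 81.3 kcal/mol at M06-2X/def2-TZVP and 79.7 kcal/mol at ωB97M-V/def2-TZVP.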